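The step is drawn as `CC(C)(C)OC(N[C@@H]([CH:4]=[O:7])[C@@H](CC)C)=O.[C:1]([OH:2])([C@H]1[N:5](CCC1)[C:8]1CCCC[CH:6]=1)=O>>C(C)[C@H]([C@H]([C@H:4]([C@@H:6]1/[C:8](CCCC1)=[N+:5]1\[C@H]([C:1]([O-:2])=O)CCC1)[OH:7])NC(OC(C)(C)C)=O)C`.

In the substrate, C4 is the aldehyde carbon, double-bonded to O7. Its neighbouring carbon carries a carbamate nitrogen and a sec-butyl group. The enamine holds a six-membered carbon ring and a five-membered proline ring. C6 is double-bonded to C8, and C8 carries N5, the nitrogen of the proline ring. The ring carbon next to N5 bears the carboxylic acid group, with C1, O2 and H2.

Which bonds change as drawn? C4-C6 forms, O7-H2 forms and H2-O2 breaks. C8-C6 falls to a single bond, N5-C8 becomes double and C4-O7 falls to a single bond. In the product, N5 bears a positive formal charge and O2 a negative one.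

The drawing shows an addition of a proline enamine to an aldehyde.

How high is the saddle point of this step, and what becomes of that number when the kind of energy or the zero changes?

In what follows, the measure is gas-phase electronic energy, from the separated molecules, if nothing else is said. Structures and energies were produced by OrbMol v2, a neural network potential. This step has a barrier of 2.9 kcal/mol in electronic energy above the isolated molecules. A single starting conformer lies behind the barrier.

What does the kind of energy do to this number? The treatment of low modes after Grimme gives each vibration an entropy between that of a harmonic oscillator and that of a free rotor, closer to the rotor the softer the vibration, while zero-point energy and enthalpy stay harmonic. On the scale of free energy (298 K and 1 atm, low modes treated after Grimme), the barrier from the separated molecules is 16.4 kcal/mol above its value in electronic energy. The step then carries a barrier of 19.3 kcal/mol in free energy above the isolated molecules.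

From where is the barrier counted? Beside the isolated molecules, a second count takes the two partners bound to one another. That count gives a barrier of 12.5 kcal/mol in electronic energy above the complex of both partners. From the complex of the two partners the electronic barrier is 9.6 kcal/mol higher than from the separated molecules. The free-energy counterpart is a barrier of 14.6 kcal/mol in free energy above the partners' complex.

Where does the step lead? It has a reaction energy that comes to -4.9 kcal/mol in electronic energy between the path's two minima (counted from the reactants' complex, not from the isolated molecules). The potential was trained to match ωB97M-V/def2-TZVPD. The energy of the saddle point was lowered by three tenths of a kcal/mol, to agree with DFT on similar steps.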